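`N#C[C:3]1=[CH:6][CH:9]=[CH:2]C1.c1coc([CH:8]=[S:4])n1`

The cyano group sits on C3, at one end of the diene in the five-membered ring of the left-hand molecule, and a plain hydrogen sits on C2, at the other end; C3 and C2 are both joined to the ring's methylene carbon. In the second molecule C8 carries a hydrogen and an oxazole ring, and it is double-bonded to S4. The whole step as drawn is `N#C[C:3]1=[CH:6][CH:9]=[CH:2]C1.c1coc([CH:8]=[S:4])n1>>N#C[C@:3]12C[C@H:2]([CH:9]=[CH:6]1)[S:4][C@@H:8]2c1ncco1`. Partner A is `N#C[C:3]1=[CH:6][CH:9]=[CH:2]C1`, which bears C2, C3, C6 and C9, and partner B is `[S:4]=[CH:8]c1ncco1`, which bears S4 and C8. The step drawn here, read from left to right, is a hetero-Diels-Alder reaction of a diene with a thiocarbonyl compound.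

Reading across the arrow, two bonds form, C3-C8 and C2-S4. C8-S4 drops to a single bond, C3-C6 and C9-C2 drop to single bonds, and C6-C9 rises to a double bond. So a second ring closes, with S4 and C8 bridging the old five-membered ring between C2 and C3. What lengths do the two new bonds have at the transition state? Which way does charge move between the partners?

The calculation locates an endo transition state in which the reacting atoms form a ring of six atoms. The optimised structure has lengths of 2.44 Å for C3-C8 and 2.23 Å for C2-S4 at the transition state. The finished product has C3-C8 measuring 1.58 Å at the product end of the path and C2-S4 measuring 1.89 Å. Lengths are one measure, and bond orders are another. Bond orders are Wiberg bond orders in the IAO basis and charges are IAO charges. Which new bond has come further, the one at the cyano-bearing C3 or the one from C2 to sulfur? The bond order of C3-C8 at the transition state, 0.25, is smaller than that of C2-S4, 0.51. C3-C8 has made 27% of its change in bond order at the transition state, while C2-S4 has made 54% of its change in bond order. As for the sequence, along the path C2-S4 changes before C3-C8. On average the two forming bonds stand at 41% of their change in bond order at the transition state, and this is a central transition state. The path runs in one stage.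

Now the electrons. Partner A has given up 0.09 e of charge at the transition state, and partner B has taken up 0.09 e of charge at the transition state.

How high is the climb over this transition state? Unless something else is named, barriers are counted from the separated molecules and given in electronic energy, in the gas phase, at B3LYP-D3(BJ)/def2-SVP. The calculation gives a 0.5 kcal/mol barrier above the separated molecules, in electronic energy at B3LYP-D3(BJ)/def2-SVP in the gas phase. The partners can also be counted from their complex, and the climb from there comes to an 8.7 kcal/mol barrier above the complex of the two partners, in electronic energy at B3LYP-D3(BJ)/def2-SVP in the gas phase. Counted from the complex of the two partners the barrier in electronic energy at B3LYP-D3(BJ)/def2-SVP in the gas phase is 8.2 kcal/mol higher than counted from the separated molecules. Keep basis-set superposition in mind: with a double-zeta basis, partners that sit close use each other's basis functions, so the complex and the saddle point both come out a few kcal/mol too low relative to the separated molecules.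

Which partner pays for the bending? The electronic distortion energy of partner A at B3LYP-D3(BJ)/def2-SVP in the gas phase, 14.5 kcal/mol, is larger than that of partner B, 5.3 kcal/mol. Bringing in the attraction between them, the 14.5 kcal/mol of electronic energy to distort partner A, the 5.3 kcal/mol of electronic energy to distort partner B and the electronic interaction energy of -19.3 kcal/mol between them add up to the barrier of 0.5 kcal/mol in electronic energy above the separated molecules at B3LYP-D3(BJ)/def2-SVP in the gas phase.

And where does the step end? It ends with a reaction energy that comes to -21.0 kcal/mol between the separate, relaxed molecules of the two sides, in electronic energy at B3LYP-D3(BJ)/def2-SVP in the gas phase. On the same geometries the more reliable ωB97M-V/def2-TZVP gives this step a reaction energy of -28.0 kcal/mol.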